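Student: When these two molecules react, what happens to their bonds, and how high is the barrier?

Tutor: Take the reaction as drawn, `C/[CH:3]=[CH:8]\C.C[C:4](=[CH:9]N)[CH3:5]>>C[C:4]([CH:9](N)[CH:3](C)[CH2:8]C)=[CH2:5]`: the bonds to make are C9-C3 and H5-C8, and the bond to break is C5-H5. The bonds that change in this step: a carbon-carbon bond forms, a carbon-hydrogen bond forms, a carbon-hydrogen bond breaks, a carbon-carbon single bond becomes a double bond and two carbon-carbon double bonds become single bonds; the members of its class, steps that start from two molecules, drawn from a public data set and recomputed here, share this pattern. The sorting looks at the changing bonds and at which of them share an atom, at nothing beyond in the molecules; the members hold up to 10 non-hydrogen atoms.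

Now look at the molecules. One is a cis alkene: C3 and C8 share a double bond, and each bears a methyl group and a hydrogen, with the two methyl groups on the same side of that bond. The other is an enamine: C9 bears the amino group and one hydrogen and is double-bonded to C4, and C4 carries two methyl groups, one of which is C5 with H5 on it. In the step, H5 passes from C5 to C8, and C9 joins C3. C5-C4 rises to a double bond, and C4-C9 and C3-C8 each drop to a single bond. At the saddle point the reacting atoms H5, C8, C3, C9, C4 and C5 form a ring of six atoms. In the product, C5 is a methylene end on C4, C9 bears the amino group and C3, and C8, now holding the former H5, is the methylene of an ethyl group on C3.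

Barriers from the separated molecules, in electronic energy, in the gas phase, on geometries optimised at B3LYP-D3(BJ)/def2-SVP. This step's barrier reads 41.2 kcal/mol at B3LYP/def2-SVP and 32.3 kcal/mol at B3LYP-D3(BJ)/def2-SVP, a move by -8.9 kcal/mol. Over 41 steps of the class, computed alike, that change has a median of -7.9 kcal/mol; its middle eight tenths run from -9.9 kcal/mol to -6.2 kcal/mol: this step lies inside that span. A next step of this class computed alike: its barrier at B3LYP/def2-SVP plus the class's median, give or take 2.0 kcal/mol, is what to expect at B3LYP-D3(BJ)/def2-SVP: it held in eight of ten or more of these steps. With nothing added this step's barriers at B3LYP/def2-SVP and at B3LYP-D3(BJ)/def2-SVP lie 8.9 kcal/mol apart; the sum with the median, 33.3 kcal/mol, is 1.0 kcal/mol off, within the allowance. This step is itself among the 41 steps counted.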